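What has to be made and broken in `C/[C:2]([C:6]#N)=[C:1](\O)[O:8]N>>C[C:2]#[C:1]O.N#[C:6][O:8]N`, and how high is the barrier to doing it?

A carbon-oxygen bond forms, a carbon-carbon bond breaks, a carbon-oxygen bond breaks and a carbon-carbon double bond becomes a triple bond: this step and the other members of its class, steps that start from one molecule, taken from a public data set and computed anew, share this pattern of bonds. Of a structure only the changing bonds, and which of them have an atom in common, decide on membership; 10 non-hydrogen atoms is the largest member's size.

Let us put labels on those changes, reading them straight off the drawing. O8-C6 forms, C2-C6 breaks, C1-O8 breaks, and C1-C2 rises to a triple bond. Now look at the atoms that carry these changes in the reactant, a single open-chain molecule. C1 and C2 are the two ends of its carbon-carbon double bond. C2 bears a methyl group and the cyano group, whose carbon is C6. C1 bears a hydroxyl group and O8. O8 bears an amino group. At the saddle point C1, C2, C6 and O8 are the reacting atoms, and they form a ring of four atoms. The right-hand side of the drawing has two separate molecules. In one, C1 and C2 are joined by the new triple bond, C1 bearing the hydroxyl group and C2 the methyl group. In the other, the new O8-C6 bond joins the cyano group to O8, which bears the amino group.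

One level throughout, B3LYP-D3(BJ)/def2-SVP, gas phase, geometries and harmonic frequencies included; in this class one molecule passes through the saddle point; each barrier is taken from the minimum at the reactant end of the path. No vibration is ever at rest; what all of them keep at absolute zero is the zero-point energy, and its change enters the barrier. -3.3 kcal/mol: that is the correction of this step, whose barrier is 97.9 kcal/mol in electronic energy and 94.6 kcal/mol with zero-point energy. 78 steps of the class are counted: their median correction is -3.4 kcal/mol, and four of five run from -4.2 kcal/mol to -2.4 kcal/mol; this step's correction lies inside that range. A margin of 1.0 kcal/mol around the electronic barrier less 3.4 kcal/mol took in at least four in five of these steps: keep it for a further step. What the median correction gives here, 94.5 kcal/mol, misses the computed 94.6 kcal/mol by 0.1 kcal/mol: inside the margin.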